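Bonds first, and here is the step: `[Pd+:5]<-1(<-[P:4](C)(C)CCC[P:2]1(C)C)[CH2:1][CH2:6]c1c(ccc(Nc2cc(C)nc(-c3ccccc3)n2)c1)C#N>>[PdH+:5]<-1<-2(<-[P:4](C)(C)CCC[P:2]1(C)C)<-[CH:6](c1cc(Nc3nc(-c4ccccc4)nc(c3)C)ccc1C#N)=[CH2:1]2`. By the drawing, Pd5-H6 forms, and C6-H6 breaks; C6 joins Pd5 as part of the bound alkene. What happens here is a beta-hydride elimination at cationic palladium. A quick note on where my numbers come from. The neural network potential OrbMol v2 yielded the energies and geometries. Now, what sits on the metal? In the starting complex Pd5 bears bis(dimethylphosphino)propane. Methyl groups cover P2 and P4, and a chain of methylene groups joins them, closing a ring through Pd5. The other ligand is the alkyl chain: C1 is a methylene carbon on Pd5, and its neighbour C6 carries H6 and an aryl ring. That ring has a nitrile beside the point of attachment and, across from the nitrile, an amino link to a pyrimidine with a methyl and a phenyl group.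

What does the drawing leave open? Where is H6 before it moves? The drawing omits it, but at the start H6 and C6 are already held by Pd5, an agostic contact. Which atoms face each other across the metal? At the start C1 stands across Pd5 from P2, at the end the former H6 from P4, and no rearranged form was computed. And the charge? The whole holds a single positive charge in all, with no counterion.

On to the shape, following H6 first. In the starting form C6-H6 is 1.18 Å, at the top of the barrier 1.67 Å. At the top of the barrier Pd5-H6 is 1.60 Å, in the final form 1.57 Å. Next, the carbons that become the alkene. Pd5-C6 is 2.37 Å in the starting form and 2.27 Å at the top of the barrier. In the starting form Pd5-C1 is 2.03 Å, at the top of the barrier 2.14 Å, in the final form 2.28 Å. C1-C6 runs from 1.50 Å in the starting form to 1.41 Å at the top of the barrier and to 1.37 Å in the final form. Then the phosphorus atoms, which I track separately. Pd5-P4 passes from 2.24 Å through 2.32 Å at the top of the barrier to 2.36 Å. Pd5-P2 comes to 2.29 Å at the top of the barrier, against 2.36 Å in the starting form and 2.24 Å in the final form. One angle to note down as well. At the top of the barrier the angle C1-Pd5-P4 comes to 94°; it is 94° in the starting form and 86° in the final form.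

Energies last. OrbMol v2 was fitted to ωB97M-V/def2-TZVPD; a small network taught at this level on like steps corrected the electronic energies. Electronic energies hold no zero-point energy, while a hydrogen moves in this step. Gas-phase electronic energy is meant, measured from the starting minimum. Getting to the top takes a barrier of 4.9 kcal/mol. One starting conformer lies behind the barrier. Counted from the start, the final form is 1.8 kcal/mol higher.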